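Question: when the azomethine ylide `[CH2-]/[N+](C)=C/C` adds to the terminal alkyne `C#CCc1ncco1`, which of the two possible orientations has the lower barrier, and how do the two transition states compare?

Start with what the drawings show. In `C/[N+:3]([CH2-:8])=[CH:5]\C` the central nitrogen N3 bears a methyl group and links two carbon ends: C8 is a bare methylene end, and C5 carries a methyl group and one hydrogen. In `c1coc(C[C:7]#[CH:6])n1` C6 is the terminal alkyne carbon, with only a hydrogen on it, and C7 is the internal one, bearing a methylene tether that leads to the oxazole ring.

Each end of the ylide must bond to one alkyne carbon, and that can happen in two ways. On the substituted carbon at unsubstituted carbon path, `C/[N+:3]([CH2-:8])=[CH:5]\C.c1coc(C[C:7]#[CH:6])n1>>C[N:3]1[CH2:8][C:7](Cc2ncco2)=[CH:6][C@@H:5]1C`, C5-C6 and C8-C7 form. On the substituted carbon at substituted carbon path, `C/[N+:3]([CH2-:8])=[CH:5]\C.c1coc(C[C:7]#[CH:6])n1>>C[N:3]1[CH2:8][CH:6]=[C:7](Cc2ncco2)[C@@H:5]1C`, C5-C7 and C8-C6 form. Both paths give a ring of five atoms holding N3, C5, C6, C7 and C8, and in both C5-N3 drops to a single bond and C6-C7 drops from a triple to a double bond. The products differ in the ring neighbour of the tether-bearing C7: it is C8 in `C[C@H:5]1[CH:6]=[C:7](Cc2ncco2)[CH2:8][N:3]1C` and C5 in `C[C@H]1C(Cc2ncco2)=CCN1C`.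

The forecaster reasoned that pairing C5 with C7 would set the methyl group against the tether while both bonds were forming, at a cost in energy. It reasoned that the methyl group should raise the coefficient of the filled frontier orbital at C5, which is probably mistaken, since a methyl donor there tends to shift that orbital toward the other end, C8. The forecaster thought that the tether should take coefficient in the empty frontier orbital away from C7 and shift it to C6. From these premises the forecaster argued that C5 with C6 and C8 with C7 would be the best matched pairing. The forecaster expected that the substituted carbon at unsubstituted carbon path would have the lower barrier.

The setting, unless another is named: electronic energy, ωB97M-V/def2-TZVP//B3LYP-D3(BJ)/def2-SVP, the gas phase, with a barrier measured from the separated molecules. The blind forecast that the substituted carbon at unsubstituted carbon path would have the lower barrier does not hold: the barrier in electronic energy above the separated molecules at ωB97M-V/def2-TZVP//B3LYP-D3(BJ)/def2-SVP in the gas phase on the substituted carbon at substituted carbon path, -3.9 kcal/mol, and that on the substituted carbon at unsubstituted carbon path, -4.3 kcal/mol, are about the same. Set side by side, the barrier in electronic energy above the separated molecules at ωB97M-V/def2-TZVP//B3LYP-D3(BJ)/def2-SVP in the gas phase of the substituted carbon at unsubstituted carbon path and that of the substituted carbon at substituted carbon path lie 0.4 kcal/mol apart, which counts as about the same. The substituted carbon at unsubstituted carbon path and the substituted carbon at substituted carbon path lie too close to name a winner.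

The two transition states come next. The bond orders are of Wiberg's kind, in the IAO basis and the charges are IAO charges, at B3LYP-D3(BJ)/def2-SVP. The transition state is early in both paths. Take the forming bonds on each path in turn. The two forming bonds have made 14% of their change in bond order on average at the transition state of the substituted carbon at unsubstituted carbon path, and at the transition state of the substituted carbon at unsubstituted carbon path, C5-C6 and C8-C7 are about equally far along. The two forming bonds have made 15% of their change in bond order on average at the transition state of the substituted carbon at substituted carbon path, and at the transition state of the substituted carbon at substituted carbon path, C8-C6 and C5-C7 are about equally far along. On the balance between the two forming bonds, the synchronicity at the transition state of the substituted carbon at substituted carbon path, 0.94, is smaller than that at the transition state of the substituted carbon at unsubstituted carbon path, 1.00.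

Charges give a further view of the same two structures. The ylide carbons show C5 with a charge of -0.14 e at the transition state of the substituted carbon at unsubstituted carbon path and C8 with a charge of -0.34 e. Those of the rival path show C5 with a charge of -0.16 e at the transition state of the substituted carbon at substituted carbon path and C8 with a charge of -0.32 e. The alkyne carbons show C6 with a charge of -0.26 e at the transition state of the substituted carbon at unsubstituted carbon path and C7 with a charge of -0.06 e. Their partners on the rival path show C7 with a charge of -0.07 e at the transition state of the substituted carbon at substituted carbon path and C6 with a charge of -0.24 e.

Both paths end in their five-membered rings, and the reaction energy in electronic energy between the separate, relaxed molecules of the two sides at ωB97M-V/def2-TZVP//B3LYP-D3(BJ)/def2-SVP in the gas phase on the substituted carbon at substituted carbon path, -93.6 kcal/mol, and that on the substituted carbon at unsubstituted carbon path, -93.8 kcal/mol, are about the same. Another pair of barriers remains: the barrier in electronic energy above the separated molecules at B3LYP-D3(BJ)/def2-SVP in the gas phase on the substituted carbon at substituted carbon path, -7.0 kcal/mol, and that on the substituted carbon at unsubstituted carbon path, -6.9 kcal/mol, are about the same.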